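`[H]/[N:7]=[C:8](\N)N/[C:1](N)=[CH:5]/N`

Two bonds form in this reaction: C8-C1 closes between two carbon atoms, and C5-N7 closes between a carbon and a nitrogen atom. Which other reactions change the same bonds, and how much do they tell about this one before its own saddle point is located?

The reactant is the open chain `[H]/[N:7]=[C:8](\N)N/[C:1](N)=[CH:5]/N`. In it N7 is drawn with a double bond to C8, and C1 with a double bond to C5; a single nitrogen atom links C8 to C1. The product is `N[C@:8]12N[C@@:1]1(N)[C@H:5](N)[NH:7]2`, a bicyclic molecule. The new bond C8-C1 closes a three-membered ring with the linking nitrogen atom. The new bond C5-N7 closes a four-membered ring, drawn through C8, C1, C5 and N7. C1-C5 drops to a single bond, and C8-N7 drops to a single bond as well. The whole change takes place within one molecule, and the three amino groups of the reactant are still in place in the product.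

What makes a reaction a relative of this one?

The members of the class share this much: C8-C1 and C5-N7 form, and C1-C5 and C8-N7 change their bond order, from one reactant molecule, in the RGD1 data set, computed anew at B3LYP-D3(BJ)/def2-SVP. Nothing else is shared by rule. The numbers of the class are counted over the 37 reactions of this class from the RGD1 data set that we have computed anew, each with a path of our own that joins its two ends.

Before such a collection is used, its reliability deserves a question: how close does it come when it is asked about its own members? For the energies that follow, the level is ωB97M-V/def2-TZVP//B3LYP-D3(BJ)/def2-SVP in the gas phase and the energies are given in electronic energy, unless something else is named; a barrier is counted from the minimum at the reactant end of the path. The test of the card against itself yields a mean absolute error of 14.7 kcal/mol for the card's own estimate of the barrier in electronic energy (the median of the other members), each member left out in turn. As a count of the close hits, for 11% of the members the left-out estimate lies within two kcal/mol of the calculated barrier.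

Where does the class lie on the energy scale? Its anchor is a median barrier of the class of 75.4 kcal/mol in electronic energy above the minimum at the reactant end of the path. The spread around it is marked on one side by a 10th-percentile barrier of the class of 54.2 kcal/mol. On the other side stands a 90th-percentile barrier of the class of 99.3 kcal/mol.

What does this give for the present case? Held against the later calculation, the class card's estimate of 75.4 kcal/mol for the barrier in electronic energy above the minimum at the reactant end of the path at ωB97M-V/def2-TZVP//B3LYP-D3(BJ)/def2-SVP in the gas phase, made without this reaction, came out 11.0 kcal/mol too high.

The reaction's own saddle point corresponds to a 64.4 kcal/mol barrier in electronic energy above the minimum at the reactant end of the path at ωB97M-V/def2-TZVP//B3LYP-D3(BJ)/def2-SVP in the gas phase. The bicyclic product is reached with a reaction energy of 30.7 kcal/mol in electronic energy between the minima at the two ends of the path at ωB97M-V/def2-TZVP//B3LYP-D3(BJ)/def2-SVP in the gas phase.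

The lengths remain. How far apart are the atoms of the two new bonds at the saddle point, where the reacting atoms form a ring of four atoms? The class offers a 10th-percentile C8-C1 length of 1.50 Å at the transition states of the class and a 90th-percentile C5-N7 length of 2.20 Å. For the carbon-carbon bond, the class card's estimate of 1.68 Å for C8-C1 at the transition state, made without this reaction, came out 0.06 Å too long. For the carbon-nitrogen bond, the class card's estimate of 2.06 Å for C5-N7 at the transition state, made without this reaction, came out 0.20 Å too short. The optimised structure of this reaction has C8-C1 at 1.62 Å and C5-N7 at 2.26 Å at the transition state. Which of the two bonds has come further there? To read progress, bond orders are Wiberg bond orders in the IAO basis, at B3LYP-D3(BJ)/def2-SVP. By that measure, at the transition state, C5-N7 is less advanced than C8-C1.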